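Question: for the step `[CH3:1][OH:6].CCC[N:9]=[C:5](C)C>>[CH2:1]=[O:6].CCC[NH:9][CH:5](C)C`, how high is the barrier, how long are the two breaking bonds at the transition state, and where along the path does that transition state lie?

The forecaster pictured one neutral shuffle of two hydrogens on seeing these structures. It reasoned that H1 would move as a hydride-like hydrogen and H6 as a proton.

As drawn, from left to right, this step is an uncatalysed transfer of two hydrogens from an alcohol to an imine.

Partner A is `[CH3:1][OH:6]`, which bears C1, H1, H6 and O6, and partner B is `CCC[N:9]=[C:5](C)C`, which bears C5 and N9.

Read off the drawing, C1 carries H1 and the hydroxyl oxygen O6 carries H6 in partner A. In partner B, C5 is double-bonded to N9, C5 bears two methyl groups and N9 bears a propyl group. Two bonds form, H1-C5 and H6-N9, and two break, H1-C1 and O6-H6. C1-O6 rises to a double bond and C5-N9 drops to a single bond. The product side as drawn therefore has a carbon-oxygen double bond at C1, the former H1 on C5 and the former H6 on N9.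

The forecaster reasoned that partner A would be a poor source of hydride because its carbonyl product would take a hydride back readily. It argued that the two methyl groups would leave C5 electron-rich, so C5 would accept a hydride only reluctantly. It judged that the propyl group on N9 would do nothing to help. The forecaster concluded that these difficulties should show in the barrier of an uncatalysed transfer. It inferred that the saddle point should resemble the products and should lie late on the path. H1-C1 should be well broken and stretched at such a saddle point. It expected O6-H6 to be less far along, because the proton should travel a shorter distance to a basic nitrogen.

What does the calculation make of the step? It locates a saddle point with a single imaginary frequency of 828i cm-1, and the path has a single stage. H1-C5 makes up 40% of the stretching of the four forming and breaking bonds in the imaginary mode, and O6-H6 makes up 30% of the stretching of the four forming and breaking bonds in the imaginary mode. H1-C1 makes up 23% of the stretching of the four forming and breaking bonds in the imaginary mode, and H6-N9 makes up 7% of the stretching of the four forming and breaking bonds in the imaginary mode.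

How high is the step? The energies need their convention. Unless something else is named, an energy here is an electronic energy at PBE0-D3(BJ)/def2-SVP on geometries from B3LYP-D3(BJ)/def2-SVP in the gas phase, and a barrier is counted from the separated molecules. The step as drawn has a reaction energy in electronic energy between the separate, relaxed molecules of the two sides at PBE0-D3(BJ)/def2-SVP//B3LYP-D3(BJ)/def2-SVP in the gas phase that comes to 1.0 kcal/mol. What goes into the climb can be read from the two partners. At the saddle point, the 77.2 kcal/mol of electronic energy to distort partner A, the 10.8 kcal/mol of electronic energy to distort partner B and the electronic interaction energy of -70.2 kcal/mol between them add up to the barrier of 17.8 kcal/mol in electronic energy above the separated molecules at B3LYP-D3(BJ)/def2-SVP in the gas phase. The electronic distortion energy of partner B at B3LYP-D3(BJ)/def2-SVP in the gas phase, 10.8 kcal/mol, is smaller than that of partner A, 77.2 kcal/mol. Next comes a 16.9 kcal/mol barrier in electronic energy above the separated molecules at PBE0-D3(BJ)/def2-SVP//B3LYP-D3(BJ)/def2-SVP in the gas phase. The blind forecast of 37.0 kcal/mol for the barrier in electronic energy above the separated molecules at PBE0-D3(BJ)/def2-SVP//B3LYP-D3(BJ)/def2-SVP in the gas phase came out 20.1 kcal/mol too high.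

How long are the breaking bonds? Begin with the hydrogen leaving C1. The optimised structures have H1-C1 measuring 1.11 Å at the reactant end of the path and H1-C1 measuring 1.27 Å at the transition state. The forecast of 1.40 Å for H1-C1 came out 0.13 Å too long.

The hydroxyl side comes next, and the path there has O6-H6 measuring 0.99 Å at the reactant end of the path and O6-H6 measuring 1.48 Å at the transition state. The forecast of 1.25 Å for O6-H6 came out 0.23 Å too short.

On the receiving side, the bonds that form stand at H1-C5 measuring 1.54 Å and H6-N9 measuring 1.10 Å. At the other end of the path come H1-C5 measuring 1.12 Å at the product end of the path and H6-N9 measuring 1.02 Å.

The remaining question is where the transition state lies. Here by bond order is meant the Wiberg bond order in the IAO basis, by charge the IAO charge, at B3LYP-D3(BJ)/def2-SVP. The bond order of H1-C1 at the transition state, 0.61, is larger than that of O6-H6, 0.21, and the bond order of H1-C5 at the transition state, 0.31, is smaller than that of H6-N9, 0.68. Beside these stand C1-O6 with a bond order of 1.34 at the transition state and C5-N9 with a bond order of 1.37. For the hydrogen moving between carbons, H1-C1 has made 36% of its change in bond order, and H1-C5 has made 34% of its change in bond order. For the hydrogen moving from oxygen to nitrogen, O6-H6 has made 73% of its change in bond order, and H6-N9 has made 72% of its change in bond order. The forecast that O6-H6 would be less far along than H1-C1 does not hold. On average the four forming and breaking bonds stand at 54% of their change in bond order. The blind forecast that the transition state would be late does not hold: this is a central transition state. This step's barrier is better taken from ωB97M-V/def2-TZVP, which on the same geometries gives 28.6 kcal/mol.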